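The bonds to be made can be read off the reaction as drawn: `c1ccc2N[C@H](C(C)(C)[CH:5]=[CH2:8])[C@@H](CNC(=O)CC[C@H](N)C(O)=O)C(=O)c2c1.[N+:3](#[C:7]c1ccc(cc1)F)[O-:4]>>[C:7]1(=[N:3][O:4][C@@H:5]([CH2:8]1)C(C)(C)[C@@H]1[C@@H](CNC(CC[C@@H](C(O)=O)N)=O)C(c2ccccc2N1)=O)c1ccc(cc1)F`. C8-C7 forms and C5-O4 forms, and between the two drawings no bond breaks outright. The reaction is a cycloaddition of a nitrile oxide to a terminal alkene.

What else differs between the two sides? C8-C5 becomes single, and C7-N3 drops to a double bond. The product holds a new five-membered ring.

Which groups sit on the reacting atoms? In the substrate, C8 is the terminal methylene of the alkene and carries two hydrogens. C5 carries one hydrogen and a carbon with two methyl groups. That carbon is joined to a six-membered ring with a ring nitrogen and a ketone, fused to a benzene ring. The side chain with the amide and the amino acid sits on another carbon of that ring. In the fluorophenyl nitrile oxide, C7 carries the fluorophenyl ring, and N3 and O4 carry no substituent. The pairing is fixed by the drawing: the terminal C8 bonds to C7, and C5 bonds to O4.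

Two questions stay open from the drawing alone: how far has each new bond formed at the saddle point, and how high does that saddle point stand?

How far apart are the atoms of the new bonds? The transition state shows lengths of 2.17 Å for C8-C7 and 2.35 Å for C5-O4. Set beside this picture, the product has a C8-C7 distance of 1.50 Å at the end of the path and C5-O4 at 1.45 Å at the product end of the path.

How much bonding do those distances carry? GFN2-xTB gave the Wiberg bond orders and the charges. The transition state holds a C8-C7 bond order of 0.26 in the transition structure and a C5-O4 bond order of 0.16.

And the bonds present in the reactants, C8-C5, C7-N3 and N3-O4? The same structure has a C8-C5 bond order of 1.70 at the saddle, a C7-N3 bond order of 2.06 and an N3-O4 bond order of 1.38.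

Which partner gives electrons to the other? The substrate has given up electron density at the saddle point, and the fluorophenyl nitrile oxide has taken up electron density at the transition state.

Now the energies: how large is the barrier? Gas-phase electronic energy is meant, measured from the isolated molecules. The neural network potential OrbMol v2 gave the energies and coordinates. The potential imitates ωB97M-V/def2-TZVPD. Energies and geometries both carry a correction from a small network taught on related steps at the potential's target DFT level. For this step the calculation yields a barrier that comes to 11.6 kcal/mol. The barrier rests on a single starting conformer.

And where does the step finish? The calculation closes it with a reaction energy of -51.8 kcal/mol, between the separated, relaxed molecules of both sides.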